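`C[C:9]#[C:2]C.C[S:5][OH:7]>>C/[CH:9]=[C:2](\C)[S@@:5](C)=[O:7]`

`C[C:9]#[C:2]C.C[Si](C)(C)C[S:5][OH:7]>>C[Si](C)(C)C[S@:5](/[C:2](C)=[CH:9]/C)=[O:7]`

Each of the two reactions drawn here, read from left to right, is a syn addition of a sulfenic acid to an alkyne over five centres, giving the vinyl sulfoxide.

The alkyne stays the same in both reactions: a four-carbon chain whose inner carbons, C9 and C2, are joined by the triple bond and each carry one methyl group. The other partner, in the methyl member and in the (trimethylsilyl)methyl member alike, is a sulfenic acid: a sulfur, S5, carrying a hydroxyl group made up of O7 and H7. The bond changes are shared as well. C9-H7 and C2-S5 form, and O7-H7 breaks. C9-C2, a triple bond in the alkyne, is a double bond in the product, and the sulfur-oxygen bond, single in the acid, is drawn double there. The one group that changes is the substituent on S5, and S5 is itself a reacting atom, the one that picks up the new bond to carbon. The methyl member has a plain methyl group there. The (trimethylsilyl)methyl member has a methylene carbon on S5, and that methylene carries a silicon with three methyl groups; the silicon is bonded to no reacting atom. Each product is a vinyl sulfoxide: S5 holds O7, its own group from the acid and C2 of the new alkene, while C9 holds the former H7 and a methyl group.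

For either member a barrier is the height above the separated molecules; no lower barrier is named where the two lie within 1.0 kcal/mol; both kinds of energy rest on the geometries computed at B3LYP-D3(BJ)/def2-SVP, and the harmonic frequencies are computed there too; the level and the medium stay the same throughout: B3LYP-D3(BJ)/def2-SVP, in the gas phase; the free energies are for 298.15 K, each molecule taken as an ideal gas at 1 atm; from two separated molecules a barrier in free energy also counts the free motion that is lost when the two move as one at the saddle point, which the electronic energy leaves out.

In electronic energy one finds a barrier of 11.2 kcal/mol for the methyl member and of 9.3 kcal/mol for the (trimethylsilyl)methyl member; the gap is 1.9 kcal/mol, and the lower barrier is the (trimethylsilyl)methyl member's.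

For the methyl member the barrier in free energy is 22.2 kcal/mol, for the (trimethylsilyl)methyl member it is 20.4 kcal/mol; between the two lies a gap of 1.8 kcal/mol, the (trimethylsilyl)methyl member being the lower.

The change from electronic energy to free energy moves the methyl member's barrier by +11.0 kcal/mol and the (trimethylsilyl)methyl member's by +11.1 kcal/mol; the gap between the two, counted as the (trimethylsilyl)methyl member's barrier less the methyl member's, changes from -1.9 kcal/mol to -1.8 kcal/mol, by 0.1 kcal/mol.

Taking the counted pairs of the class together, 274 pairs of 197 reactions, by size, the median move is 10.3 kcal/mol for a barrier and 0.3 kcal/mol for a gap, and eight gaps of ten move by 0.7 kcal/mol or less; of the 119 pairs whose gap is called in electronic energy, the order in free energy is the same in 101, the reverse in none and too close to call in 18; this pair is among those counted.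

When a further pair of the class is taken up, what the gap is in electronic energy serves as the estimate in free energy, and eight of ten stay within 0.7 kcal/mol of that; the barriers themselves move at least twice as far: 10.3 kcal/mol in the median against 0.3 kcal/mol; what is counted is what the change of the kind of energy does to a pair's gap, not the error of the harmonic treatment.

This pair's gap moves by 0.1 kcal/mol, within the allowance of 0.7 kcal/mol; the (trimethylsilyl)methyl member has the lower barrier in electronic energy and in free energy alike: the order holds.

How often such an estimate holds was counted on some computed cases of the class; for further cases it may hold less often.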